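Groups on the reacting atoms first, as drawn. In the nitrone `C/[N+:5]([O-:6])=[CH:2]/C1CC1`, C2 carries one hydrogen and a cyclopropyl group and is double-bonded to N5; N5 carries a methyl group and the formal positive charge, and O6 on N5 holds the formal negative charge. Note to self: N5 stands between C2 and O6, the two nitrone atoms that take up new bonds. The partner `N#CC[C:7]#[CH:8]` is a terminal alkyne that is a nitrile as well: C8 is the end carbon, with its hydrogen, and C7 carries a methylene group bearing the cyano group.

Two bonds form in this step: C2-C8 joins the carbon end of the nitrone to the end carbon of the alkyne, and O6-C7 joins the oxygen to the substituted alkyne carbon. In the same step C2-N5 drops to a single bond and C8-C7 drops to a double bond. The product `C[N:5]1[O:6][C:7](CC#N)=[CH:8][C@@H:2]1C1CC1` has one new five-membered ring, made up of a nitrogen, an oxygen and three carbons, and its formal charges are gone. C2 is now a drawn stereocentre, and C7 now bears O6.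

The numbers of 55 reactions of our own computing, each, as drawn, a 1,3-dipolar cycloaddition of a nitrone to an alkyne, stand together on a card (a summary in numbers, counted over reactions of one class) of this reaction's class; without exception they pair a nitrone with a terminal alkyne; where a reaction has more than one path, the card counts the one that bonds the substituted carbon of the alkyne to the oxygen end of the dipole. Measured from the separated molecules, every barrier here is an electronic energy at ωB97M-V/def2-TZVP//B3LYP-D3(BJ)/def2-SVP in the gas phase. 10.6 kcal/mol is the card's median barrier, and 8.0 kcal/mol to 12.7 kcal/mol holds eight of ten of its barriers. Estimating each member by the median of all the others gives a mean absolute error of 1.5 kcal/mol, and 67% of the members come out within two kcal/mol. Made without this reaction, the estimate is 10.6 kcal/mol. Calculated, this reaction's barrier is 9.9 kcal/mol. The range of eight in ten of the card's barriers has this one inside it. The estimate stands 0.7 kcal/mol too high, which is smaller than the 1.5 kcal/mol that the card errs by on the mean. At the saddle point, for C2-C8 eight of ten of the card's reactions have 2.13 Å to 2.20 Å, the card estimates 2.16 Å, and the calculation gives 2.21 Å; for O6-C7 eight of ten of the card's reactions have 2.07 Å to 2.24 Å, the card estimates 2.16 Å, and the calculation gives 2.10 Å.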